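`C[C@@H:1]1[N:9]=[N:3][CH2:4][CH:8]=[C:7]1Cl>>C/[CH:1]=[C:7](\Cl)[CH:8]=[CH2:4].[N:9]#[N:3]`

`C[C@@H:1]1[N:9]=[N:3][CH2:4][CH:8]=[C:7]1c1ccoc1>>C/[CH:1]=[C:7](\c1ccoc1)[CH:8]=[CH2:4].[N:9]#[N:3]`

The two reactions drawn here belong to one class: read from left to right, each is a retro-Diels-Alder loss of dinitrogen from a 3,6-dihydropyridazine to a diene.

The single change between the two structures is the group on C7: a chlorine atom in the chloro member, and in the 3-furyl member a five-membered ring with one oxygen atom, joined to C7 through a ring carbon. Each reactant is a six-membered ring that runs C1, N9, N3, C4, C8, C7 and back to C1. N3-N9 is a double bond between the two ring nitrogens, and C7-C8 is a carbon-carbon double bond. C1 is a stereocentre with a methyl group and a hydrogen, C4 is a methylene carbon, and C8 carries one hydrogen. In both members C1-N9 and C4-N3 break, and the two nitrogens leave the ring as dinitrogen, with N3-N9 as its triple bond. In the carbon chain that remains, C1-C7 rises to a double bond, C8-C4 rises to a double bond, and C7-C8 drops to a single bond. C7 is an end of neither breaking bond: it stands next to C1, and it is the atom shared by C1-C7 and C7-C8. The second product is an open-chain diene with a terminal methylene at C4, the methyl group on C1 and the varied group on C7.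

Both members' barriers are counted from the reactant at its lowest located minimum; the barriers are told in electronic energy, all of them at B3LYP-D3(BJ)/def2-SVP; each structure is the one optimised in the gas phase, and the solvent model is laid on it by a single point; a gap is called only where it is larger than 1.0 kcal/mol.

The barriers in the gas phase are 8.3 kcal/mol for the chloro member and 10.6 kcal/mol for the 3-furyl member; the chloro member's is the lower by 2.3 kcal/mol.

For the chloro member the barrier in a conductor-like polarizable continuum model of acetonitrile is 9.9 kcal/mol, for the 3-furyl member it is 12.9 kcal/mol, a gap of 3.0 kcal/mol with the chloro member as the lower.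

From the gas phase to the conductor-like model of acetonitrile the chloro member's barrier moves by +1.6 kcal/mol and the 3-furyl member's by +2.3 kcal/mol: the gap (the 3-furyl member's barrier less the chloro member's) goes from +2.3 kcal/mol to +3.0 kcal/mol and so moves by 0.7 kcal/mol.

Taking the counted pairs of the class together, 315 pairs of 253 reactions, barriers move by 1.9 kcal/mol in the median, gaps by 0.4 kcal/mol, each taken without its sign; in eight of ten pairs the gap moves by 0.8 kcal/mol at most; among the 144 pairs with a called gap in the gas phase the order is the same in the conductor-like model of acetonitrile for 124, the other way round for 1 and too close to call for 19; this pair is among those counted.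

As for a further pair of this class, what the gap is in the gas phase serves as the estimate in the conductor-like model of acetonitrile, and 0.8 kcal/mol is what eight of ten keep within; against a gap's 0.4 kcal/mol, a barrier's own median move is 1.9 kcal/mol: twice as much or more; these numbers leave aside how near the continuum model comes to the truth.

This pair's own move of the gap, 0.7 kcal/mol, lies within the 0.8 kcal/mol of eight in ten; the order of the two holds, with the chloro member the lower in the gas phase as in the conductor-like model of acetonitrile.

How often such an estimate holds was counted on some computed cases of the class; for further cases it may hold less often.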